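Student: In `COC[CH2:3][S:2][S@:8](C(C)(C)C)=[O:9]>>COC[CH:3]=[S:2].CC(C)(C)[S:8][OH:9]`, which bonds are made and broken, and what is each molecule on the two sides?

Tutor: One bond has to be made, H3-O9, and two have to be broken, H3-C3 and S2-S8. As drawn, from left to right, this step is a syn elimination of a thiosulfinate over five centres, giving a thiocarbonyl compound and a sulfenic acid. On the left stands one molecule, `COC[CH2:3][S:2][S@@:8](=[O:9])C(C)(C)C`, with two sulfur atoms in a row, S2 and S8. S2 is the sulfur bound to carbon C3, and S8 is the sulfinyl sulfur, drawn with a double bond to oxygen O9. The tert-butyl group stands on S8, and the methoxymethyl group stands on C3. C3 carries two hydrogens as drawn, and H3 is the one that moves. S8 is drawn as a stereocentre in the reactant. On the right stand two molecules, and S2 ends up in one while S8 ends up in the other. The thiocarbonyl compound is `COC[CH:3]=[S:2]`, a thioaldehyde. In it, C3-S2 rises to a double bond. The sulfenic acid is `CC(C)(C)[S:8][OH:9]`, and its hydrogen is H3, now bound to O9. In that molecule, S8-O9 drops to a single bond, and S8 bears no stereo mark. H3 travels from carbon to oxygen within one molecule, and the atoms H3, C3, S2, S8 and O9 form the ring of five atoms at the transition state.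

A single level serves throughout, B3LYP-D3(BJ)/def2-SVP in the gas phase, for geometries and harmonic frequencies too; a reaction energy here is the product side's energy less the reactant side's, taken between the separate, relaxed molecules of the two sides; the class is one in which one molecule becomes two. This step's reaction energy is 21.1 kcal/mol in electronic energy and 18.7 kcal/mol with zero-point energy: a correction of -2.4 kcal/mol. The correction is a change in zero-point energy, the energy that every vibration keeps even at absolute zero: where one molecule splits, some of its vibrations turn into translation and rotation of the two parts, which takes from the product side's zero-point energy. Leaving the class aside and counting all 8,900 computed steps in which one molecule becomes two, none larger than 27 non-hydrogen atoms, the median of the corrections is -3.7 kcal/mol and four in five fall between -5.0 kcal/mol and -2.4 kcal/mol; where no class is known, the rule by the count of molecules serves: take 3.7 kcal/mol off the electronic reaction energy and keep a margin of 1.3 kcal/mol. The 96 steps counted for this class have their median correction at -2.4 kcal/mol, and four in five of the corrections lie between -2.8 kcal/mol and -1.8 kcal/mol; this step's own correction lies inside that range. Knowing the class sharpens the estimate: take 2.4 kcal/mol off the electronic reaction energy of a further step to reach the one with zero-point energy, margin 0.6 kcal/mol (how far that range reaches from its median: at least four in five of the counted steps stay within that margin); the margins told here describe the correction's spread, not the reaction energy's accuracy. The rule by the count of molecules, worked on this step, gives 17.4 kcal/mol where the calculation has 18.7 kcal/mol: 1.3 kcal/mol apart, inside that rule's margin of 1.3 kcal/mol. The class's rule on this step: 21.1 kcal/mol less 2.4 kcal/mol gives 18.7 kcal/mol, which is the computed value to the tenth; the nearer estimate is the class's.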